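A: The first look goes to the drawing: `O=[c:4]1[o:8][n:6][c:2](-[c:3]2cccc(-c3ccc(C(F)(F)F)cc3)c2)[o:1]1>>O=[C:4]=[O:8].FC(F)(F)c1ccc(-c2ccc[c:3]([N:6]=[C:2]=[O:1])c2)cc1`. The forecaster thought that the ring opening and the shift of the aryl carbon would belong to one event.

The step drawn here, read from left to right, is a loss of carbon dioxide from a dioxazolone to an isocyanate (the Lossen type).

B: What has to change on the drawing?

A: The ring has five atoms, and the aryl carbon C3 sits on C2. C3-N6 forms, and C3-C2, N6-O8 and C4-O1 break. C4 leaves with O8 and its exocyclic oxygen as carbon dioxide, and C2 keeps O1 in the isocyanate.

B: What did that suggest for the height of the barrier?

A: The forecaster reasoned that two ring bonds must break while a new carbon-nitrogen bond partly forms, and it judged that this would cost more than a simple fragmentation. It expected the remote trifluoromethyl group to be mildly withdrawing and to disfavour the aryl shift slightly. That should push the barrier a little toward the upper side for such rearrangements.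

B: And the geometry of the saddle point?

A: C3 should bridge C2 and N6, with the forming bond to nitrogen still partial. The forecaster expected C4-O1 to be clearly broken but not fully separated.

B: How far along the path would that place it?

A: The forecaster reasoned that a strongly exothermic step would not have a very late transition state. It judged that bond breaking would be well along and bond formation partial, and it concluded that the transition state would be central.

B: Now the calculation. How high is the climb?

A: The level is ωB97X-D/def2-TZVP//B3LYP-D3(BJ)/def2-SVP in the gas phase and the energies are given in electronic energy, unless something else is named; a barrier is counted from the minimum at the reactant end of the path. For this step the climb comes out as a barrier in electronic energy above the minimum at the reactant end of the path at ωB97X-D/def2-TZVP//B3LYP-D3(BJ)/def2-SVP in the gas phase that comes to 45.8 kcal/mol. The blind forecast of 37.0 kcal/mol for the barrier in electronic energy above the minimum at the reactant end of the path at ωB97X-D/def2-TZVP//B3LYP-D3(BJ)/def2-SVP in the gas phase lies 8.8 kcal/mol under the calculated value.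

B: And the energy of the whole step?

A: The two ends of the path are separated by a reaction energy of -43.7 kcal/mol in electronic energy between the minima at the two ends of the path at ωB97X-D/def2-TZVP//B3LYP-D3(BJ)/def2-SVP in the gas phase.

B: What does the optimised saddle point look like?

A: It has a single imaginary frequency of 409i cm-1. The new bond to the aryl carbon appears with C3-N6 at 2.15 Å at the transition state. The forecast of 2.05 Å for C3-N6 is 0.10 Å shorter than the calculated value and counts as a hit.

B: And the ring bond to O1?

A: Along the path it runs from C4-O1 at 1.38 Å at the reactant end of the path to C4-O1 at 2.14 Å at the transition state. The forecast of 1.85 Å for C4-O1 is 0.29 Å shorter than the calculated value.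

B: The other two bonds?

A: The same structure has N6-O8 at 1.93 Å and C3-C2 at 1.53 Å.

B: Which bonds carry the motion across the saddle?

A: N6-O8 makes up 43% of the stretching of the four forming and breaking bonds in the imaginary mode, and C4-O1 makes up 36% of the stretching of the four forming and breaking bonds in the imaginary mode.

B: How far has each bond come in electronic terms?

A: Bond orders are Wiberg bond orders in the IAO basis and charges are IAO charges, at B3LYP-D3(BJ)/def2-SVP. C3-N6 has covered 15% of the way to its product bond order at the transition state, and C3-C2 has covered 20% of the way to its product bond order.

B: And the two ring bonds?

A: N6-O8 has covered 65% of the way to its product bond order, and C4-O1 has covered 80% of the way to its product bond order.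

B: Over all four?

A: On average the four forming and breaking bonds stand at 45% of their change in bond order. On the position of the saddle point along the path, the blind forecast that the transition state would be central holds: the transition state is central.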